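How high is the barrier of this step, when I keep meeting several numbers for it?

Start from the drawn reaction, `O=C1CC[N+:1](=[CH2:4])[N-:7]1.C1CC1[N:6]=[CH2:2]>>O=C1CC[N:1]2[CH2:4][N:6](C3CC3)[CH2:2][N:7]12`, and the bonds it asks for: C4-N6 forms and N7-C2 forms, while C4-N1 drops to a single bond and N6-C2 drops to a single bond. C4 is the methylene end on N1, and N7 is the negatively charged nitrogen next to N1; in the imine, C2 is the methylene end and N6 carries the cyclopropyl group. As drawn, from left to right, this step is a 1,3-dipolar cycloaddition of an azomethine imine to an imine. The transition state between the two ends is endo.

Now to your question. One saddle point can carry several numbers, each of them correct, once you say what is being counted. Which kind of energy do we mean? From which starting point do we count?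

Let us fix a home base: barriers are counted from the separated molecules; unless something else is named they are given in electronic energy, in the gas phase, at ωB97M-V/def2-TZVP//B3LYP-D3(BJ)/def2-SVP. On that basis the calculation gives an 8.3 kcal/mol barrier in electronic energy above the separated molecules at ωB97M-V/def2-TZVP//B3LYP-D3(BJ)/def2-SVP in the gas phase. Next along the ladder of energies comes a 10.5 kcal/mol barrier in electronic energy with zero-point energy above the separated molecules at ωB97M-V/def2-TZVP//B3LYP-D3(BJ)/def2-SVP in the gas phase. One rung on stands a 9.7 kcal/mol barrier in enthalpy above the separated molecules at ωB97M-V/def2-TZVP//B3LYP-D3(BJ)/def2-SVP in the gas phase.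

The next rung is the difference between the transition state and its starting point that enters a rate equation, taken at a stated temperature and standard state. For this saddle point we find a 23.8 kcal/mol barrier in free energy (harmonic, 1 atm) above the separated molecules at ωB97M-V/def2-TZVP//B3LYP-D3(BJ)/def2-SVP in the gas phase. A different treatment of the low modes brings a 24.1 kcal/mol barrier in free energy (low modes after Grimme, 1 atm) above the separated molecules at ωB97M-V/def2-TZVP//B3LYP-D3(BJ)/def2-SVP in the gas phase. A change of standard state brings two new numbers, a 21.9 kcal/mol barrier in free energy (harmonic, 1 M) above the separated molecules at ωB97M-V/def2-TZVP//B3LYP-D3(BJ)/def2-SVP in the gas phase and a 22.2 kcal/mol barrier in free energy (low modes after Grimme, 1 M) above the separated molecules at ωB97M-V/def2-TZVP//B3LYP-D3(BJ)/def2-SVP in the gas phase.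

Up to here every count began at the separated molecules. The two partners also form a complex, and that gives us a second starting point. From there the saddle point stands at a 12.4 kcal/mol barrier in electronic energy above the complex of the two partners at ωB97M-V/def2-TZVP//B3LYP-D3(BJ)/def2-SVP in the gas phase. Its free-energy counterpart is a 15.5 kcal/mol barrier in free energy (harmonic, 1 atm) above the complex of the two partners at ωB97M-V/def2-TZVP//B3LYP-D3(BJ)/def2-SVP in the gas phase. How far apart do the two zeros lie? Counted from the complex of the two partners the barrier in electronic energy at B3LYP-D3(BJ)/def2-SVP in the gas phase is 5.1 kcal/mol higher than counted from the separated molecules. Keep basis-set superposition in mind: with a double-zeta basis, partners that sit close use each other's basis functions, so the complex and the saddle point both come out a few kcal/mol too low relative to the separated molecules.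

Where does the step lead? The step shows a -28.8 kcal/mol reaction energy in electronic energy between the minima at the two ends of the path at ωB97M-V/def2-TZVP//B3LYP-D3(BJ)/def2-SVP in the gas phase. The path has a -24.9 kcal/mol reaction energy in electronic energy between the minima at the two ends of the path at B3LYP-D3(BJ)/def2-SVP in the gas phase.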